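The question is which bonds change between which atoms in the reaction `c1coc([C:6]2=[CH:13][CH2:7][CH2:9][CH:5]=[CH:8]2)c1.O=C1OC(=O)[CH:4]=[CH:1]1>>c1coc(-[c:6]2[cH:8][cH:5][cH:9][cH:7][cH:13]2)c1.O=C1OC(=O)[CH2:4][CH2:1]1`, and how high its barrier comes out.

The diene `[CH:5]1=[CH:8][C:6](c2ccco2)=[CH:13][CH2:7][CH2:9]1` is a six-membered carbon ring in which C6-C13 and C5-C8 are drawn double. The reacting carbons of this ring are the methylene carbons C7 and C9, which are bonded to each other; each bears two hydrogens, and the ones that move are called H7 on C7 and H9 on C9. Beyond them, C7 is bonded to C13 and C9 to C5. The furan ring stands on C6, joined through the furan carbon next to the furan oxygen, and C13 lies between C6 and C7. The alkene `O=C1[CH:1]=[CH:4]C(=O)O1` is a five-membered cyclic anhydride. Its reacting carbons, C1 and C4, are joined by a double bond, and each bears one hydrogen and one carbonyl group; the two carbonyl carbons are linked through the ring oxygen.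

The step drawn here, read from left to right, is a transfer of two hydrogens from a dihydroarene to an alkene, drawn as one step.

Two bonds break, H7-C7 and C9-H9, and two bonds form, H7-C1 and H9-C4. C7 and C9 are neighbours and C1 and C4 are neighbours, so the two hydrogens pass from one pair of adjacent carbons to another. C1-C4 drops to a single bond. In the six-membered ring, C7-C9, C7-C13 and C9-C5 gain double-bond character, while C5-C8 and C6-C13, drawn double in the diene, become bonds of a benzene ring. The furan ring and both carbonyl groups are drawn the same on both sides. New in the products are that benzene ring, with the furan ring on C6 and one hydrogen each on C7 and C9, and a saturated anhydride with two hydrogens each on C1 and C4.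

Counted from the separated molecules; in this class two molecules meet at the saddle point; all at B3LYP-D3(BJ)/def2-SVP in the gas phase, the geometries and harmonic frequencies too. Zero-point energy is what a molecule's vibrations keep at absolute zero; a barrier takes in its change from starting point to saddle point. This reaction's barrier: 15.5 kcal/mol in electronic energy, 12.5 kcal/mol with zero-point energy; the correction is -3.0 kcal/mol. Four in five of 33 counted reactions of the class show a correction from -3.5 kcal/mol to -2.4 kcal/mol, median -3.2 kcal/mol. A margin of 0.8 kcal/mol around the electronic barrier less 3.2 kcal/mol took in at least four in five of these reactions: keep it for a further reaction. For this reaction the median correction gives 12.3 kcal/mol, the computed barrier 12.5 kcal/mol: a gap of 0.2 kcal/mol, inside the margin. B3LYP-D3(BJ)/def2-SVP puts this step's electronic barrier too low: on the same geometries ωB97M-V/def2-TZVP gives 28.8 kcal/mol.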